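The question: how high is the barrier of the step below at each level of theory on hand, and how far does each barrier stand from the one at the level of the geometry?

In `C1CO[B:2]([CH2:5][C:1]#[CH:4])O1` the boron atom B2 sits in a five-membered ring with two oxygens and carries a methylene carbon, C5. C5 stands next to C1, and C1 is triply bonded to the terminal carbon C4, which bears one hydrogen. In `c1csc([CH:8]=[O:6])c1` the carbonyl carbon C8 carries one hydrogen and a five-membered ring with sulfur, and its oxygen is O6. The reaction as drawn is `C1CO[B:2]([CH2:5][C:1]#[CH:4])O1.c1csc([CH:8]=[O:6])c1>>c1csc([C@@H:8]([CH:4]=[C:1]=[CH2:5])[O:6][B:2]2OCCO2)c1`. Two bonds form, C4-C8 and B2-O6, and one breaks, C5-B2. C1-C5 rises to a double bond, O6-C8 drops to a single bond, and C4-C1 is drawn triple on the left and double on the right. Boron ends up on O6, and C8 ends up bearing the chain C4, C1, C5.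

The step drawn here, read from left to right, is a propargylboration of an aldehyde, in which the far end of the triple bond takes the carbonyl carbon over a ring of six.

The saddle point of this step has the atoms C8, C4, C1, C5, B2 and O6 in a ring of six. It and the minima on both sides were optimised at B3LYP-D3(BJ)/def2-SVP in the gas phase, and every other level here is a single point on those structures. What barrier does each level give? What reaction energy? And how far does each barrier stand from the one at the level of the geometry?

For what comes now, here the level is B3LYP-D3(BJ)/def2-SVP in the gas phase, energies are told in electronic energy and a barrier is measured from the separated molecules, save where something else is named. The step has a barrier that comes to 5.8 kcal/mol above the separated molecules, in electronic energy at B3LYP-D3(BJ)/def2-SVP in the gas phase. The first single point yields a barrier that comes to 10.8 kcal/mol above the separated molecules, in electronic energy at M06-2X/def2-TZVP//B3LYP-D3(BJ)/def2-SVP in the gas phase. The second yields a barrier that comes to 7.8 kcal/mol above the separated molecules, in electronic energy at PBE0-D3(BJ)/def2-TZVP//B3LYP-D3(BJ)/def2-SVP in the gas phase. The third yields a barrier that comes to 16.3 kcal/mol above the separated molecules, in electronic energy at ωB97X-D/6-311+G(d,p)//B3LYP-D3(BJ)/def2-SVP in the gas phase.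

Now the reaction energies, in the same order. The calculation starts from a reaction energy that comes to -39.2 kcal/mol between the separate, relaxed molecules of the two sides, in electronic energy at B3LYP-D3(BJ)/def2-SVP in the gas phase. The first single point yields a reaction energy that comes to -38.4 kcal/mol between the separate, relaxed molecules of the two sides, in electronic energy at M06-2X/def2-TZVP//B3LYP-D3(BJ)/def2-SVP in the gas phase. The second yields a reaction energy that comes to -38.1 kcal/mol between the separate, relaxed molecules of the two sides, in electronic energy at PBE0-D3(BJ)/def2-TZVP//B3LYP-D3(BJ)/def2-SVP in the gas phase. The third yields a reaction energy that comes to -34.5 kcal/mol between the separate, relaxed molecules of the two sides, in electronic energy at ωB97X-D/6-311+G(d,p)//B3LYP-D3(BJ)/def2-SVP in the gas phase.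

Now each barrier against the level of the geometry, again in the same order. For the first single point, with B3LYP-D3(BJ)/def2-SVP as the reference, M06-2X/def2-TZVP//B3LYP-D3(BJ)/def2-SVP gives a barrier, counted from the separated molecules, that is 5.0 kcal/mol higher, in electronic energy in the gas phase. For the second, with B3LYP-D3(BJ)/def2-SVP as the reference, PBE0-D3(BJ)/def2-TZVP//B3LYP-D3(BJ)/def2-SVP gives a barrier, counted from the separated molecules, that is 2.0 kcal/mol higher, in electronic energy in the gas phase. For the third, with B3LYP-D3(BJ)/def2-SVP as the reference, ωB97X-D/6-311+G(d,p)//B3LYP-D3(BJ)/def2-SVP gives a barrier, counted from the separated molecules, that is 10.5 kcal/mol higher, in electronic energy in the gas phase.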